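`C/[N:2]=[CH:3]/[O:9][CH:7]=O>>C[N:2]([CH:3]=[O:9])[CH:7]=O`

`COc1ccccc1[C:7](=O)[O:9]/[CH:3]=[N:2]/C>>COc1ccccc1[C:7](=O)[N:2](C)[CH:3]=[O:9]`

The two reactions shown share their class: either one, taken from left to right as drawn, is a Mumm rearrangement.

Both the hydrogen member and the 2-methoxyphenyl member change bonds at the same four atoms: N2, C3, O9 and C7. On the left-hand side of each stands one molecule whose reacting part is an open chain: N2 carries a methyl group and a double bond to C3, C3 carries one hydrogen and a single bond to O9, and O9 is tied to the carbonyl carbon C7. On the right-hand side of each stands again one molecule, with N2 joined to three carbons: the methyl carbon, C3 and C7. C3 and C7 are both carbonyl carbons there. The right-hand side has a new N2-C7 bond, which the left-hand side lacks, and the O9-C7 bond is lost. C3-O9 rises to a double bond and C3-N2 drops to a single bond. The one changed group sits on C7. In the hydrogen member C7 carries a hydrogen; in the 2-methoxyphenyl member it carries a 2-methoxyphenyl ring, bound through a ring carbon. That group stands directly on an atom whose bonds change, on both sides of the reaction. Its methoxy group stands on the ring carbon next to the one bound to C7.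

The four numbers rest on the structures optimised at B3LYP-D3(BJ)/def2-SVP, on which the harmonic frequencies are computed at the same level; lower means more negative or less positive, and a lower member is named only where the two differ by more than 1.0 kcal/mol; either member's reaction energy is a difference between the reactant and the product, each at its lowest located minimum: right-hand side less left-hand side; only the kind of energy changes; level and medium stay B3LYP-D3(BJ)/def2-SVP and the gas phase; in the free energies the temperature is 298.15 K and each molecule is an ideal gas at 1 atm.

For the reaction energy in electronic energy the calculation returns -23.0 kcal/mol for the hydrogen member and -20.3 kcal/mol for the 2-methoxyphenyl member; the two differ by 2.7 kcal/mol, with the hydrogen member the lower.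

Taken in free energy, the reaction energy is -22.0 kcal/mol in the hydrogen member's case and -18.8 kcal/mol in the 2-methoxyphenyl member's: the hydrogen member is lower in reaction energy by 3.2 kcal/mol.

The 2-methoxyphenyl member's reaction energy less the hydrogen member's equals the energy of an exchange on paper, in which the 2-methoxyphenyl member's reaction runs forwards and the hydrogen member's backwards.

The hydrogen member's reaction energy shifts by +1.0 kcal/mol between electronic energy and free energy; the 2-methoxyphenyl member's shifts by +1.5 kcal/mol; the difference between the two changes by 0.5 kcal/mol, from +2.7 kcal/mol to +3.2 kcal/mol.

In this class, where 136 pairs of 109 reactions are counted, 0.6 kcal/mol is the median size of a difference's change, 1.6 kcal/mol that of a reaction energy's shift; in eight pairs out of ten the change is 1.0 kcal/mol or less; a lower member can be named in electronic energy in 96 pairs: in free energy the same member is lower in 91, the other in none, and the call is too close in 5; this pair was itself counted.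

If the pair is a new one of this class, the difference in electronic energy is kept as the estimate in free energy, with 1.0 kcal/mol either way covering eight cases out of ten; the ranking is kept in 91 of 96 ranked pairs; for a single reaction energy the median shift is 1.6 kcal/mol, two times the difference's 0.6 kcal/mol or more; whether the harmonic treatment is right in itself, these counts do not say.

Carried over unchanged, this pair's difference would be off by 0.5 kcal/mol, within the 1.0 kcal/mol allowed; in electronic energy as in free energy, the lower reaction energy belongs to the hydrogen member.

How often such an estimate holds was counted on some computed cases of the class; for further cases it may hold less often.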